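Note to self, for when I come back to this series. Start from the drawings of the 4-bromophenyl member: `Br[C:2]#[N+:6][O-:9]` and `C[C:5](C)=[CH:8]c1ccc(Br)cc1`. In the small partner, C2 bears a bromine and is triply bonded to N6, N6 bears a formal plus charge, and O9 on N6 bears a formal minus charge. In the alkene, C5 bears two methyl groups, and C8, at the other end of the double bond, bears one hydrogen and the substituted phenyl ring.

The step as drawn: `Br[C:2]#[N+:6][O-:9].C[C:5](C)=[CH:8]c1ccc(Br)cc1>>C[C:5]1(C)[O:9][N:6]=[C:2](Br)[C@H:8]1c1ccc(Br)cc1`. Two bonds form, C2-C8 and O9-C5, while C2-N6 drops to a double bond and C8-C5 drops to a single bond. The bromine stays on C2 and the two methyl groups stay on C5. The reacting atoms form a ring of five atoms at the transition state, in every member.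

The four members share all of that. They differ in one place, the group on C8, and C8 is itself a reacting atom. The other three alkenes are `CC(C)=Cc1ccc(Cl)cc1`, `CC(C)=Cc1c(F)c(F)c(F)c(F)c1F` and `CC(C)=Cc1ccccc1F`.

Sorting them by the drawings: the 4-bromophenyl and 4-chlorophenyl members have one halogen each, on the ring carbon opposite the link to C8. The 2-fluorophenyl member has one fluorine, on a ring carbon right beside that link. The pentafluorophenyl member has fluorine on all five ring carbons that can take one, including both carbons beside the link. That gives two pairs: the 2-fluorophenyl and pentafluorophenyl members have fluorine beside the link, and the 4-bromophenyl and 4-chlorophenyl members have hydrogen there.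

Open questions: how high is the barrier in each member, and how far apart do the four lie? Which other quantity moves from member to member alongside it?

Before any energy: unless the sentence names something else, read every energy as electronic energy at ωB97M-V/def2-TZVP on geometries from B3LYP-D3(BJ)/def2-SVP in the gas phase and every barrier as measured from the separated molecules. In rising order of the barrier in electronic energy above the separated molecules at ωB97M-V/def2-TZVP//B3LYP-D3(BJ)/def2-SVP in the gas phase: the 2-fluorophenyl member, 9.3 kcal/mol, and the 4-bromophenyl member, 9.4 kcal/mol, and the 4-chlorophenyl member, 9.4 kcal/mol, and the pentafluorophenyl member, 10.3 kcal/mol, about the same. The spread is a range of 0.9 kcal/mol between the lowest and the highest value of the barrier in electronic energy above the separated molecules at ωB97M-V/def2-TZVP//B3LYP-D3(BJ)/def2-SVP in the gas phase in the series.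

One quantity at a time, then. Where does each member's reaction energy land? In rising order of the reaction energy in electronic energy between the separate, relaxed molecules of the two sides at ωB97M-V/def2-TZVP//B3LYP-D3(BJ)/def2-SVP in the gas phase: the 2-fluorophenyl member, -60.9 kcal/mol, and the 4-chlorophenyl member, -60.4 kcal/mol, and the 4-bromophenyl member, -60.3 kcal/mol, about the same; the pentafluorophenyl member, -57.0 kcal/mol.

Now the geometry at the saddle point. How long is the contact between O9 and C5 in each member? In rising order of the length of O9-C5 at the transition state: the pentafluorophenyl member, 2.39 Å; the 4-bromophenyl member, 2.43 Å, and the 4-chlorophenyl member, 2.43 Å, and the 2-fluorophenyl member, 2.44 Å, about the same.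

And the contact between C2 and C8? The optimised structures have a C2-C8 distance of 2.28 Å at the transition state of the pentafluorophenyl member and a C2-C8 distance of 2.26 Å at the transition state of the 2-fluorophenyl member. For the two members with a halogen opposite the link, the calculation has a C2-C8 distance of 2.27 Å at the transition state of the 4-bromophenyl member and a C2-C8 distance of 2.27 Å at the transition state of the 4-chlorophenyl member.

Last question: how far have the two new bonds come at the saddle point? Bond orders are Wiberg bond orders in the IAO basis, at B3LYP-D3(BJ)/def2-SVP. C2-C8 has covered 25% of the way to its product bond order at the transition state of the pentafluorophenyl member, and O9-C5 has covered 20% of the way to its product bond order. Checking one member from the other side of the list: C2-C8 has covered 25% of the way to its product bond order at the transition state of the 4-bromophenyl member, and O9-C5 has covered 19% of the way to its product bond order. For the position on the path, the transition state is early in all four members.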